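The question is how high the barrier of the step `CC(=O)O[C:8]1=[C:4](C)[CH2:7][N:2]=[N:5][CH2:1]1>>CC(=O)O[C:8]([C:4](C)=[CH2:7])=[CH2:1].[N:2]#[N:5]` stands, and how far that barrier differs from one setting of the calculation to another.

The left side of the reaction shows a ring of six atoms, read round in the order C8, C4, C7, N2, N5, C1. C8 and C4 share the carbon-carbon double bond of the ring, and N2 and N5 share its nitrogen-nitrogen double bond. C8 bears the oxygen of the acetate ester group, and C4 bears a methyl group. C7 and C1 are the two methylene groups of the ring: C7 stands between C4 and N2, and C1 stands between C8 and N5. So each ring nitrogen is bonded to one methylene carbon, and each methylene carbon has one carbon of the double bond as its other ring neighbour. The ester group and the methyl group stand on the two alkene carbons, and neither stands on an atom of a bond that breaks.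

The right side shows what has to change. The two nitrogen atoms leave the ring as `[N:2]#[N:5]`, and the four ring carbons stay joined as the open chain of the diene `[CH2:7]=[C:4](C)[C:8](=[CH2:1])OC(C)=O`. Two bonds break: C7-N2 and C1-N5. C7-C4 rises to a double bond, and C8-C1 rises to a double bond. C4-C8 drops to a single bond. N5-N2 rises to a triple bond. The ester group stays on C8 and the methyl group stays on C4. Read backwards, the change joins the two end carbons of the diene, C7 and C1, to the two atoms of the nitrogen molecule.

Each number in a solvent rests on single points at the gas-phase geometries, in electronic energy at B3LYP-D3(BJ)/def2-SVP, and is set against the gas phase; the barrier is counted from the minimum at the reactant end of the path; up to 0.5 kcal/mol counts as about the same. The calculation gives this step a barrier of 11.9 kcal/mol in the gas phase. In the conductor-like model acetonitrile raises the barrier by 1.7 kcal/mol and toluene raises it by 1.0 kcal/mol. In SMD acetonitrile raises the barrier by 2.6 kcal/mol and toluene raises it by 1.6 kcal/mol. Between the conductor-like model and SMD the barrier differs most for acetonitrile: by 0.9 kcal/mol, SMD's being the higher. By charge is meant the IAO charge. The labelled atoms are the six ring atoms as drawn, C8, C4, C7, N2, N5 and C1: C7-N2 and C1-N5 break, C7-C4 and C8-C1 rise to double bonds, C4-C8 drops to a single bond, and N5-N2 rises to a triple bond. Signs aside, the labelled atoms bear about as much charge at the transition state as at the reactant end of the path. In every 100 steps computed alike whose labelled atoms bear about as much charge, signs aside, at the transition state, acetonitrile in the conductor-like model lowers the barrier in 51, raises it in 16 and leaves it about the same in 33: this step belongs to the 16 with the higher barrier; in SMD acetonitrile raises this step's barrier.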